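`C[S@:2]([CH2:3][CH:9]=[CH2:5])=[N:8]S(=O)(=O)c1cccc(C#N)c1`

Start with what sits on the sulfur. S2 carries three groups: a methyl group, an allyl chain tied on through its methylene carbon C3, and a nitrogen, N8, joined by a double bond. The allyl chain runs from C3 to the inner alkene carbon C9 and on to the terminal alkene carbon C5. N8 carries a sulfonyl group, and that group carries a benzene ring with a cyano group in the meta position.

Written out with its labels, the reaction is `C[S@:2]([CH2:3][CH:9]=[CH2:5])=[N:8]S(=O)(=O)c1cccc(C#N)c1>>C[S:2][N:8](S(=O)(=O)c1cccc(C#N)c1)[CH2:5][CH:9]=[CH2:3]`. The step drawn here, read from left to right, is a [2,3] rearrangement of an allyl sulfilimine to an N-allyl sulfenamide.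

Hold the two sides against each other. C5-N8 forms and C3-S2 breaks. Inside the chain, C5-C9 drops to a single bond and C9-C3 rises to a double bond; outside it, S2-N8 drops to a single bond. On the right, N8 carries S2, C5 and the sulfonyl group, and the chain hangs from the carbon at the opposite end to where it started. The methyl group stays on S2 and the cyano group stays on the ring.

Here, energies are given in electronic energy at B3LYP-D3(BJ)/def2-SVP in the gas phase and a barrier is counted from the minimum at the reactant end of the path, unless something else is named. Likewise, charges are IAO charges and bond orders are Wiberg bond orders in the IAO basis.

To see where the atoms stand, look at N8 and C5, then at C3 and S2. At 1% of the stretch of the path in which the bonds change, the electronic energy at B3LYP-D3(BJ)/def2-SVP in the gas phase is 3.1 kcal/mol above the minimum at the reactant end of the path, with C5-N8 at 2.79 Å (bond order 0.05), C3-S2 at 1.95 Å (0.76).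

How high does the energy go on the way from S2 bound to C3 to N8 bound to C5? The calculation gives a 9.4 kcal/mol barrier at B3LYP-D3(BJ)/def2-SVP in the gas phase, in electronic energy, above the minimum at the reactant end of the path. Beside it stands a 19.4 kcal/mol barrier at ωB97M-V/def2-TZVP//B3LYP-D3(BJ)/def2-SVP in the gas phase, in electronic energy, above the minimum at the reactant end of the path.

Where on the way does the transition state lie? Judged by how far the bond changes have come at the transition state, 41% on average (under 40% early, over 60% late), the transition state is central; the per cent of the stretch says where it lies on the way, which is another measure.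

Do C3-S2 and C5-N8 change together, or one after the other? Along the path C5-N8 lags behind C3-S2. C3-S2 and C5-N8 each have their own marker. C3-S2 reaches half of its change at 40% of the stretch of the path in which the bonds change, while C5-N8 reaches half of its change at 62% of that stretch. C3-S2 is further along than C5-N8 at the transition state. The path runs in one stage.

One more stop on the path is worth reading, again at N8 and C5, then at C3 and S2. At 73% of the stretch of the path in which the bonds change, the electronic energy at B3LYP-D3(BJ)/def2-SVP in the gas phase is 3.9 kcal/mol above the minimum at the reactant end of the path, with C5-N8 at 1.90 Å (bond order 0.65), C3-S2 at 2.67 Å (0.13).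

The path goes on beyond the point at 73% of that stretch: the energy there is still 27.4 kcal/mol above the minimum at the product end of the path. The calculation finds a -23.5 kcal/mol reaction energy at B3LYP-D3(BJ)/def2-SVP in the gas phase, in electronic energy, between the minima at the two ends of the path. Oxidised sulfur needs a larger basis than def2-SVP. With the geometries unchanged, a better level, ωB97M-V/def2-TZVP, gives this step a reaction energy of -15.3 kcal/mol.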